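Notes on `[H]/[O+:9]=[C-:4]\[CH:2](C(=O)O)[CH2:8]O>>O=C(O)/[CH:2]=[C:4](\[OH:9])[CH2:8]O`: C8-C4 has to be made, C8-C2 has to be broken. In this step, as in every member of its class, a carbon-carbon bond forms, a carbon-carbon bond breaks, a carbon-carbon single bond becomes a double bond and a carbon-oxygen double bond becomes a single bond; the members are steps that start from one molecule, all from a public data set and recomputed here. The sorting looks at the changing bonds and at which of them share an atom, at nothing beyond in the molecule; the members hold up to 10 non-hydrogen atoms.

The reactant is one neutral molecule drawn with separated formal charges: plus on O9, minus on C4, and a double bond between those two atoms. O9 carries one hydrogen. C4 has two neighbours, O9 and C2, and bears no hydrogen. C2 is the branch point of the molecule: it bears one hydrogen, a carboxylic acid group and C8. C8 is a methylene carbon with a hydroxyl group on it, and this hydroxymethyl unit is the group that changes its place, between neighbouring carbons. Alongside the two sigma changes, C4-O9 drops to a single bond and C4-C2 rises to a double bond. At the saddle point C2, C4 and C8 form a three-membered ring, with O9 outside it. The product is an enol with no formal charges, built on an unbranched chain of four carbons: C4 now bears the hydroxyl oxygen O9 and C8, and C2 is a vinylic carbon bearing its hydrogen and the acid group.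

Barriers from the minimum at the reactant end of the path, in electronic energy, in the gas phase, on geometries optimised at B3LYP-D3(BJ)/def2-SVP. At B3LYP/def2-SVP this step's barrier is 29.9 kcal/mol, at B3LYP-D3(BJ)/def2-SVP 29.8 kcal/mol: a move by -0.1 kcal/mol. Among the 62 steps of its class computed alike the median move is +0.1 kcal/mol; between -0.1 kcal/mol and +0.5 kcal/mol lie eight of ten: this step lies at the lower edge of that span. In the median the class hardly moves, by +0.1 kcal/mol: what matters is the allowance; take the barrier at B3LYP/def2-SVP of a next step computed alike and add the median of its class; the barrier at B3LYP-D3(BJ)/def2-SVP should lie within 0.4 kcal/mol of that: it held in eight of ten or more of these steps. 0.1 kcal/mol is this step's miss with nothing added, 0.2 kcal/mol its miss with the median added (29.9 kcal/mol gives 30.0 kcal/mol, against 29.8 kcal/mol at B3LYP-D3(BJ)/def2-SVP); the second is within the allowance; here the barrier at B3LYP/def2-SVP taken as it is lies nearer than the sum. This step is itself among the 62 steps counted.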